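The forecaster could see the structures, the bonds that change, the level, the medium and what was asked. It could see no number of the calculation: no energy, no length and no bond order.

The step as drawn is `COc1cccc([C:5]2=[CH:6][CH:8]=[CH:2][CH2:4][S:7]2)c1>>COc1cccc([C:5](/[CH:6]=[CH:8]\[CH:2]=[CH2:4])=[S:7])c1`.

The step drawn here, read from left to right, is a six-electron ring opening of a 2H-thiopyran, in which the bond from sulfur to the saturated ring carbon breaks, to an open-chain thiocarbonyl compound with a cis middle double bond.

What does the drawing settle by itself? The ring of the reactant has six atoms: S7, C5, C6, C8, C2 and C4. C4 is the saturated ring carbon, a methylene between S7 and C2. C5 stands next to S7 in the ring and carries the methoxyphenyl group, whose own ring is drawn alike on both sides. No atom leaves and no hydrogen moves, so reactant and product are isomers. S7-C4 breaks. S7-C5 rises to a double bond. C4-C2 rises to a double bond, and C8-C6 rises to a double bond. C2-C8 drops to a single bond, and C6-C5 drops to a single bond. The ring as drawn holds two double bonds and the product three. The open chain runs from C5 through C6, C8 and C2 to C4, which ends it as a methylene end, and S7 stays bound to C5 alone.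

Which end of the path should lie high? The forecaster reasoned that a carbon-sulfur double bond has a weak pi bond compared with the single bond and the ring conjugation that are given up. The open-chain compound should therefore lie well above the closed ring.

Where on the path should the saddle point sit? The forecaster reasoned that an uphill step would place the transition state toward the product, and it concluded that the saddle point would be late. S7-C4 should already be long there. The forecaster judged that a single stretched length could be named for it.

How high should the climb be? The forecaster reasoned that creating the thiocarbonyl group would raise the barrier of the ring opening. Conjugation of the aryl group with the new thiocarbonyl should offset part of that cost, and the forecaster concluded with one figure for the electronic barrier.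

What kind of path does the calculation find? The path has a single stage, and its saddle point has a single imaginary frequency of 281i cm-1.

How long is the breaking bond at that saddle point? The optimised structures have an S7-C4 distance of 1.83 Å at the reactant end of the path and an S7-C4 distance of 2.61 Å at the transition state. The forecast of 2.30 Å for S7-C4 was 0.31 Å too short.

How far have the bonds come at that point? Bond orders are Wiberg bond orders in the IAO basis and charges are IAO charges, at B3LYP-D3(BJ)/def2-SVP. Here the bond that breaks appears as S7-C4 with a bond order of 0.30 at the transition state, and S7-C4 stands at 74% of its change in bond order. Three other bonds appear as S7-C5 with a bond order of 1.49, C4-C2 with a bond order of 1.58 and C8-C6 with a bond order of 1.50. The remaining two appear as C2-C8 with a bond order of 1.31 and C6-C5 with a bond order of 1.29. On the position of the saddle point, the blind forecast that the transition state would be late holds: the saddle point is late.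

What happens to the charge at the two ends of the breaking bond? At the sulfur end it runs from 0.16 e on S7 at the reactant end of the path to -0.08 e on S7 at the transition state. At the carbon end it runs from -0.32 e on C4 at the reactant end of the path to -0.21 e on C4 at the transition state.

How do the two ends of the path compare in energy? Energies are given in electronic energy at ωB97M-V/def2-TZVP//B3LYP-D3(BJ)/def2-SVP in the gas phase and a barrier is counted from the reactant at its lowest located minimum, unless something else is named. The open-chain product comes with a reaction energy of 20.5 kcal/mol at ωB97M-V/def2-TZVP//B3LYP-D3(BJ)/def2-SVP in the gas phase, in electronic energy, between the reactant and the product, each at its lowest located minimum.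

Does the medium move the barrier? Going from the gas phase to a conductor-like polarizable continuum model of acetonitrile at B3LYP-D3(BJ)/def2-SVP, in electronic energy, moves the barrier, counted from the reactant at its lowest located minimum, by 0.3 kcal/mol: the two values count as about the same. Going from the gas phase to a conductor-like polarizable continuum model of toluene at B3LYP-D3(BJ)/def2-SVP, in electronic energy, moves the barrier, counted from the reactant at its lowest located minimum, by 0.1 kcal/mol: the two values count as about the same.

That leaves the height of the barrier itself, level by level. On the geometries optimised at B3LYP-D3(BJ)/def2-SVP, the saddle point's and those of the minima on both sides, the barrier in electronic energy above the reactant at its lowest located minimum in the gas phase comes to 26.5 kcal/mol at B3LYP-D3(BJ)/def2-SVP, 26.0 kcal/mol at B3LYP/6-31G(d), 32.4 kcal/mol at ωB97X-D/def2-SVP, 33.1 kcal/mol at ωB97X-D/def2-TZVP and 33.8 kcal/mol at ωB97M-V/def2-TZVP. The blind forecast of 31.0 kcal/mol for the barrier in electronic energy above the reactant at its lowest located minimum at ωB97M-V/def2-TZVP//B3LYP-D3(BJ)/def2-SVP in the gas phase was 2.8 kcal/mol too low.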